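Which bonds have to be made and broken in `CC(=O)/[CH:8]=[N+:4](\C)[CH2-:9].C[CH:6]=[CH2:7]>>CC(=O)[C@@H:8]1[N:4](C)[CH2:9][C@H:6](C)[CH2:7]1`, and what barrier belongs to this step? As drawn, from left to right, this step is a 1,3-dipolar cycloaddition of an azomethine ylide to an alkene. Two bonds have to be made, C8-C7 and C9-C6, and no bond breaks outright. C7-C6 drops to a single bond. The first reactant is an open chain built on C8, N4 and C9. C8 carries one hydrogen and an acetyl group. N4 carries a methyl group and a positive charge, and it is double-bonded to C8. C9 is a methylene end with a negative charge. The second reactant is propene: C7 is its methylene end, and C6 carries one hydrogen and the methyl group. The new ring has five members, N4, C8, C7, C6 and C9. N4 in this ring is neutral, with three single bonds, and C8 and C6 are now stereocentres, the first bearing the acetyl group and the second the methyl group. The saddle point of the step is endo, with the acetyl carbonyl group s-cis to the C8-N4 double bond. Gas phase, electronic energies, barriers from the separated molecules; the geometries come from B3LYP-D3(BJ)/def2-SVP. 2.3 kcal/mol at B3LYP-D3(BJ)/def2-SVP, 5.6 kcal/mol at B3LYP-D3(BJ)/def2-TZVP: this step's barrier moves by +3.3 kcal/mol between the two. Among the 170 steps of its class computed alike the median move is +3.6 kcal/mol; between +2.7 kcal/mol and +4.7 kcal/mol lie eight of ten: this step lies inside that span. To estimate the barrier at B3LYP-D3(BJ)/def2-TZVP of a next step computed alike, take its barrier at B3LYP-D3(BJ)/def2-SVP, add the median of the class and keep 1.1 kcal/mol as allowance; eight of ten or more of the counted steps lay inside. Left as they are, this step's two barriers are 3.3 kcal/mol apart; with the median added the sum reads 5.9 kcal/mol and misses by 0.3 kcal/mol: within the allowance. This step belongs to the 170 steps counted.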